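`CO[B:7](OC)[CH2:4]/[CH:1]=[CH:2]/c1ccco1`

The bonds to look at are B7-C4, which breaks, and B7-C2, which forms, in the step `CO[B:7](OC)[CH2:4]/[CH:1]=[CH:2]/c1ccco1>>CO[B:7](OC)[C@H:2](c1ccco1)[CH:1]=[CH2:4]`. Reading the drawing as a synthetic chemist does, boron starts on the methylene end, C4, and finishes on C2, the carbon that carries the furan ring. C1-C2 drops to a single bond, and C4-C1 rises to a double bond. The two methoxy groups on boron and the furan ring are drawn unchanged on both sides. As drawn, from left to right, this step is a 1,3-borotropic shift of an allylboron compound.

When I plan around a step, I want one number for its barrier. Which number is that? How high is the saddle point in plain electronic energy, and where does it stand once other kinds of energy are used? From which point does the count begin? And where does the step end up, compared with where it began?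

Energies are given in electronic energy at ωB97M-V/def2-TZVP//B3LYP-D3(BJ)/def2-SVP in the gas phase and a barrier is counted from the reactant at its lowest located minimum, unless something else is named. The boron move then stands at a barrier of 41.2 kcal/mol at ωB97M-V/def2-TZVP//B3LYP-D3(BJ)/def2-SVP in the gas phase, in electronic energy, above the reactant at its lowest located minimum.

Now the kinds of energy, one at a time. Zero-point energy comes in next, and the saddle point sits at a barrier of 40.0 kcal/mol at ωB97M-V/def2-TZVP//B3LYP-D3(BJ)/def2-SVP in the gas phase, in electronic energy with zero-point energy, above the reactant at its lowest located minimum. Enthalpy comes next, with a barrier of 39.5 kcal/mol at ωB97M-V/def2-TZVP//B3LYP-D3(BJ)/def2-SVP in the gas phase, in enthalpy, above the reactant at its lowest located minimum. Free energy is the next kind, and the calculation arrives at a barrier of 42.3 kcal/mol at ωB97M-V/def2-TZVP//B3LYP-D3(BJ)/def2-SVP in the gas phase, in free energy (harmonic, 1 atm), above the reactant at its lowest located minimum. The treatment of the low modes is a further choice, and it leads to a barrier of 41.3 kcal/mol at ωB97M-V/def2-TZVP//B3LYP-D3(BJ)/def2-SVP in the gas phase, in free energy (low modes after Grimme, 1 atm), above the reactant at its lowest located minimum.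

The standard state of a free energy for dissolved species is the fixed concentration at which each species is taken to stand. The harmonic treatment on this footing gives a barrier of 42.3 kcal/mol at ωB97M-V/def2-TZVP//B3LYP-D3(BJ)/def2-SVP in the gas phase, in free energy (harmonic, 1 M), above the reactant at its lowest located minimum. The low-mode treatment on the same footing gives a barrier of 41.3 kcal/mol at ωB97M-V/def2-TZVP//B3LYP-D3(BJ)/def2-SVP in the gas phase, in free energy (low modes after Grimme, 1 M), above the reactant at its lowest located minimum.

Where else can the count begin? Only one molecule is drawn on the left, and the path has a minimum of its own at that end. The count from there is a barrier of 40.6 kcal/mol at ωB97M-V/def2-TZVP//B3LYP-D3(BJ)/def2-SVP in the gas phase, in electronic energy, above the minimum at the reactant end of the path.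

Where does the step lead? The step has a reaction energy of 5.9 kcal/mol at ωB97M-V/def2-TZVP//B3LYP-D3(BJ)/def2-SVP in the gas phase, in electronic energy, between the minima at the two ends of the path. The path shows a reaction energy of 7.5 kcal/mol at B3LYP-D3(BJ)/def2-SVP in the gas phase, in electronic energy, between the minima at the two ends of the path.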